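What did the forecaster have in front of it, and what was withheld? It had two drawn molecules, the list of bonds that change, the level and the medium. It had no length, no bond order and no energy from any optimised structure. The whole reaction is `CO[C:9]1=[CH:5][CH:7]=[CH:2]C1.O=C[C:6](F)=[CH2:4]>>CO[C@:9]12C[C@H:2]([CH:7]=[CH:5]1)[CH2:4][C@:6]2(F)C=O`. To name the players: partner A is `CO[C:9]1=[CH:5][CH:7]=[CH:2]C1`, which bears C2, C5, C7 and C9, and partner B is `[CH2:4]=[C:6](F)C=O`, which bears C4 and C6.

What can be read off the drawing alone? Partner A is a five-membered ring that holds two conjugated double bonds, with a methoxy group on C9. Partner B is a short chain in which C6 bears a fluorine and a formyl group, while C4 is a plain methylene end. C9-C6 forms and C2-C4 forms, and C5-C7 rises to a double bond, while C9-C5, C7-C2 and C6-C4 drop to single bonds. The shape of the transition state is a ring of six reacting atoms, endo, with the enal s-cis.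

From there the forecaster reasoned about where the electrons would go. It reasoned that the methoxy group would push electron density through the conjugated carbons to C2. The forecaster thought that the formyl group would make C4 the carbon of partner B that takes electrons most readily. The contact of C2 with C4 was therefore expected to be the shorter of the two at the saddle point. The forecaster argued that C9 and C6 both carry substituents and both become quaternary, so that their bond should trail and stay long. It expected the matched pairing of the two partners to bring the barrier down, and it expected the two quaternary centres to push it up again somewhat. On the whole, the saddle point was expected to stand early on the path.

What has to be known first? Whether the saddle point is a genuine one, and what moves in it. The optimised structure has a single imaginary frequency of 465i cm-1, and C2-C4 makes up 93% of the stretching of the two forming bonds in the imaginary mode.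

How long is the contact between the two unsubstituted ends? The geometry has C2-C4 at 1.99 Å at the transition state. On this distance, the forecast of 2.05 Å for C2-C4 is 0.06 Å longer than the calculated value and counts as a hit. For scale, the same pair of atoms ends as C2-C4 at 1.56 Å at the product end of the path.

And the contact between the two substituted carbons? Here the calculation finds C9-C6 at 2.77 Å at the transition state. The forecast of 2.75 Å for C9-C6 is 0.02 Å shorter than the calculated value and counts as a hit. That pair ends as C9-C6 at 1.60 Å at the product end of the path.

A distance says where the atoms stand; how much bonding is there already? A convention is needed before that can be answered: bond orders are Wiberg bond orders in the IAO basis and charges are IAO charges, at B3LYP-D3(BJ)/def2-SVP. With it, C2-C4 has made 51% of its change in bond order at the transition state, and C9-C6 has made 12% of its change in bond order. Over both contacts, the two forming bonds have made 32% of their change in bond order on average. As to the place of the saddle point on the path, the blind forecast that the transition state would be early holds: the transition state is early.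

Does charge pass between the molecules on the way? In the same analysis, partner A has given up 0.27 e of charge at the transition state.

Only now does the height of the climb come up, and an energy means nothing until its terms are fixed: energies are given in electronic energy at ωB97X-D/def2-TZVP//B3LYP-D3(BJ)/def2-SVP in the gas phase, unless something else is named, and a barrier is counted from the separated molecules. How much does the answer depend on the functional and the basis set? On one and the same geometry the step shows a barrier of 3.5 kcal/mol in electronic energy above the separated molecules at B3LYP-D3(BJ)/def2-SVP in the gas phase. A second functional yields a barrier of 4.5 kcal/mol in electronic energy above the separated molecules at PBE0-D3(BJ)/def2-TZVP//B3LYP-D3(BJ)/def2-SVP in the gas phase. A third returns a barrier of 11.1 kcal/mol in electronic energy above the separated molecules at ωB97M-V/def2-TZVP//B3LYP-D3(BJ)/def2-SVP in the gas phase. What lies on the far side? The product side is reached with a reaction energy in electronic energy between the separate, relaxed molecules of the two sides at ωB97X-D/def2-TZVP//B3LYP-D3(BJ)/def2-SVP in the gas phase that comes to -23.5 kcal/mol. The climb itself comes out as a barrier of 11.4 kcal/mol in electronic energy above the separated molecules at ωB97X-D/def2-TZVP//B3LYP-D3(BJ)/def2-SVP in the gas phase. Against that figure, the blind forecast of 13.5 kcal/mol for the barrier in electronic energy above the separated molecules at ωB97X-D/def2-TZVP//B3LYP-D3(BJ)/def2-SVP in the gas phase lies 2.1 kcal/mol over the calculated value.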